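`C/[C:5](CC#N)=[S+:4]\[O-:3].FC(F)(F)[C:2]#[CH:8]`

Could you walk me through what happens to the bonds when this sulfine reacts with this alkyne?

Let us begin with the bonds that have to be made: C5-C8 and O3-C2 are the two new ones in `C/[C:5](CC#N)=[S+:4]\[O-:3].FC(F)(F)[C:2]#[CH:8]>>C[C@@:5]1(CC#N)[S:4][O:3][C:2](C(F)(F)F)=[CH:8]1`. Nothing else is new, so take the rest of the drawing slowly. On the left, C5 carries a methyl group and a methylene that bears the cyano group, and it is double-bonded to S4. S4 has a formal positive charge and O3 a formal negative one. In the alkyne, C2 carries the trifluoromethyl group, C8 carries the hydrogen, and a triple bond joins the two. Now compare the right side. C5-S4 drops to a single bond. C8-C2 is a triple bond on the left and a double bond on the right. S4-O3 is drawn as a single bond on both sides. The product holds a five-membered ring of C5, S4, O3, C2 and C8. O3 ends up on the carbon with the trifluoromethyl group, and C5 on the carbon with the hydrogen.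

The step drawn here, read from left to right, is a 1,3-dipolar cycloaddition of a sulfine (a thiocarbonyl oxide) to an alkyne.

That leaves three things open. Where on the path does the transition state lie? How high is the barrier? And do C5-C8 and O3-C2 change together or one after the other?

To follow the path, you need two conventions. Unless something else is named, an energy here is an electronic energy at B3LYP-D3(BJ)/def2-SVP in the gas phase, and a barrier is counted from the complex of the two partners. Also, by bond order is meant the Wiberg bond order in the IAO basis. Now for the overall shape: the path has a single stage.

Go straight to the transition state, where the reacting atoms form a ring of five atoms. The transition state comes at 39% of the stretch of the path in which the bonds change. Look at the two new bonds there: at 39% of the stretch of the path in which the bonds change the electronic energy at B3LYP-D3(BJ)/def2-SVP in the gas phase is 19.2 kcal/mol above the complex of the two partners, with C5-C8 at 2.25 Å (bond order 0.33), O3-C2 at 2.11 Å (0.30). Judged by how far the bond changes have come, the transition state is early.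

Now the height of the barrier. The climb comes out as a barrier in electronic energy above the complex of the two partners at B3LYP-D3(BJ)/def2-SVP in the gas phase that comes to 19.2 kcal/mol. Right beside it stands a barrier in electronic energy above the complex of the two partners at ωB97M-V/def2-TZVP//B3LYP-D3(BJ)/def2-SVP in the gas phase that comes to 26.2 kcal/mol.

Next comes the question of the two new bonds. C5-C8 is half changed at 50% of the stretch of the path in which the bonds change. O3-C2 is half changed at 55% of that stretch.

Then look at the same two bonds on the other side of the transition state: at 73% of the stretch of the path in which the bonds change the electronic energy at B3LYP-D3(BJ)/def2-SVP in the gas phase is 5.6 kcal/mol below the complex of the two partners, with C5-C8 at 1.86 Å (bond order 0.82), O3-C2 at 1.71 Å (0.79). The point at 73% of that stretch is not the path's end: its energy stands 52.8 kcal/mol above the minimum at the product end of the path. The calculation gives a reaction energy of -58.4 kcal/mol in electronic energy between the minima at the two ends of the path at B3LYP-D3(BJ)/def2-SVP in the gas phase. The def2-SVP basis is too small for the bonds of oxidised sulfur. On the same geometries the more reliable ωB97M-V/def2-TZVP gives this step a reaction energy of -50.0 kcal/mol.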